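Notes to self on the methyl shift in `C[N+:6]([CH3:2])([O-:7])C(O)O`. Two bonds carry the whole event: C2-O7 forms, and C2-N6 breaks. With labels the reaction is `C[N+:6](C(O)O)([O-:7])[CH3:2]>>C[N:6](C(O)O)[O:7][CH3:2]`.

Reading the reactant as drawn: N6 is a four-coordinate nitrogen with a formal positive charge. It holds two methyl groups, the carbon that bears two hydroxyl groups, and O7, which has the formal negative charge. C2 is one of the two methyl carbons. In the product `[CH3:2][O:7][N:6](C)C(O)O` the same methyl carbon sits on O7, N6 has three substituents, and both formal charges are gone. O7 stays bonded to N6 throughout, so the methyl group moves from one atom to its direct neighbour. The other methyl group and the dihydroxymethyl group keep their places on N6 in both drawings.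

Questions I want answered as I walk the path. How high is the barrier? Where in the stretch of bond change does the transition state lie? Is there one stage or are there several? Where does each of the two bonds pass the midpoint of its change? And where do C2, N6 and O7 stand near the two ends of the stretch?

Conventions, so that I don't trip over them later: charges are IAO charges and bond orders are Wiberg bond orders in the IAO basis. For the energies, what follows is electronic energy at B3LYP-D3(BJ)/def2-SVP in the gas phase wherever nothing else is named, with each barrier counted from the minimum at the reactant end of the path.

Start at the reactant end and look at the triangle of C2, N6 and O7. The thing to check there is how the methyl carbon is shared between its old partner and its new one, and what that arrangement costs. The calculation finds that at 9% of the stretch of the path in which the bonds change the electronic energy at B3LYP-D3(BJ)/def2-SVP in the gas phase is 51.0 kcal/mol above the minimum at the reactant end of the path, with C2-O7 at 1.95 Å (bond order 0.14), C2-N6 at 1.67 Å (0.80).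

Next, the top of the profile. On its position, the transition state comes at 33% of the stretch of the path in which the bonds change. In terms of bond progress, judged by how far the bond changes have come, the transition state is early. The climb to that saddle point comes out as a 58.0 kcal/mol barrier in electronic energy above the minimum at the reactant end of the path at B3LYP-D3(BJ)/def2-SVP in the gas phase. A single-point check on the same geometry yields a 60.5 kcal/mol barrier in electronic energy above the minimum at the reactant end of the path at ωB97M-V/def2-TZVP//B3LYP-D3(BJ)/def2-SVP in the gas phase.

On the number of stages, the path has a single stage.

Then the midpoints of the two bond changes, each taken for itself. For the bond to oxygen, C2-O7 reaches half of its change at 42% of the stretch of the path in which the bonds change. For the bond to nitrogen, C2-N6 reaches half of its change at 38% of that stretch.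

Finally the product end of the stretch. What to look at now is the same triangle again: the distance of the methyl carbon from N6, its distance from O7, the two bond orders, and the energy that remains above the starting minimum. In the computed path, at 93% of the stretch of the path in which the bonds change the electronic energy at B3LYP-D3(BJ)/def2-SVP in the gas phase is 22.2 kcal/mol above the minimum at the reactant end of the path, with C2-O7 at 1.60 Å (bond order 0.91), C2-N6 at 1.96 Å (0.06).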